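`C=[c:2]1o[cH:5][cH:8][c:3]1=C`

Question: what does replacing the hydrogen on C8 by an amino group do to the barrier of this ring contraction, and what differs at the two saddle points?

Read the structures as drawn. The hydrogen member is `C=[c:2]1o[cH:5][cH:8][c:3]1=C`, a five-membered ring with one oxygen and two exocyclic methylene groups, one on C2 and one on C3. The amino member is `C=[c:2]1o[cH:5][c:8](N)[c:3]1=C`, the same skeleton with the amino group on C8. In both members the oxygen is bonded to C2 and C5, and C8 stands between C5 and C3. The whole change for the hydrogen member is `C=[c:2]1o[cH:5][cH:8][c:3]1=C>>C=[C:2]1O[CH:5]1[CH:8]=[C:3]=C`. C2-C5 forms, which closes a three-membered ring that holds the oxygen. C2-C3 breaks, and C3 becomes the middle carbon of an allene in the product `C=[C:3]=[CH:8][CH:5]1O[C:2]1=C`; the amino product is `C=[C:3]=[C:8](N)[CH:5]1O[C:2]1=C`. The reacting atoms C2, C5, C8 and C3 make a ring of four atoms at the transition state. The varied group thus sits on a ring atom that is bonded to both C5 and C3, one bond away from each of the two bonds that form or break.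

From the structures alone, the forecaster reasoned that the lone pair of the amino group would feed electron density into the region of C3, C8 and C5 at the transition state. It reasoned that this would stabilise positive character growing on the carbon bound to oxygen, and that the breaking bond would give way more readily. The forecaster thought that the group would conjugate about equally well in reactant and product, so its effect should show mainly at the transition state. It expected the amino member to have the lower barrier, and it expected the margin to stay moderate since the group was thought to be one bond removed from the breaking bond.

For the energies, the level is B3LYP-D3/TZVP in the gas phase and the energies are given in electronic energy, unless something else is named; a barrier is counted from the reactant as the data set optimised it on its own. The energies are the RGD1 data set's own, at B3LYP-D3/TZVP; the set assigned each saddle point to its reaction with a trained classifier and reports no path followed from any of them at a DFT level; bond orders and charges are ours, at B3LYP-D3(BJ)/def2-SVP on the data set's geometries. The calculation gives the effect of the one change directly: the barrier in electronic energy at B3LYP-D3/TZVP in the gas phase (above the reactant as the data set optimised it on its own) of the amino member lies 10.5 kcal/mol below that of the hydrogen member. On which member lies where: the blind forecast that the amino member would have the lower barrier holds: the barrier in electronic energy at B3LYP-D3/TZVP in the gas phase (above the reactant as the data set optimised it on its own) for the amino member, 88.5 kcal/mol, is lower than that for the hydrogen member, 99.0 kcal/mol. On the size of the gap: the blind forecast of 3.0 kcal/mol for the gap by which the amino member would lie below the other, both barriers taken in electronic energy at B3LYP-D3/TZVP in the gas phase (above the reactant as the data set optimised it on its own), came out 7.5 kcal/mol too small.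

Where does the step finish in energy? The calculation finds that the reaction energy in electronic energy at B3LYP-D3/TZVP in the gas phase (between the molecules of the two sides, each as the data set optimised it on its own) for the hydrogen member, 45.9 kcal/mol, is higher than that for the amino member, 44.8 kcal/mol. On the position of the saddle point, the transition state is late in both members.

Now the two saddle points, bond by bond; charges are IAO charges and bond orders are Wiberg bond orders in the IAO basis, at B3LYP-D3(BJ)/def2-SVP on the data set's geometries. The amino group stands next to C5. For the forming bond the calculation finds that the share of its change in bond order that C2-C5 has made at the transition state of the hydrogen member, 65%, is smaller than that at the transition state of the amino member, 71%. The group also stands next to C3. For the breaking bond, the share of its change in bond order that C2-C3 has made at the transition state of the hydrogen member, 57%, and that at the transition state of the amino member, 55%, are about the same. Within the amino member, C2-C5 is further along than C2-C3 at the transition state of the amino member.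

Then the charges on the reacting atoms. On the oxygen-bound carbon of the breaking bond the calculation gives a charge of 0.19 e on C2 at the transition state of the hydrogen member and a charge of 0.21 e on C2 at the transition state of the amino member. At the other oxygen-bound carbon, the charge on C5 at the transition state of the amino member, 0.03 e, is more negative than that at the transition state of the hydrogen member, 0.08 e. At the future allene centre, the charge on C3 at the transition state of the amino member, -0.05 e, is more negative than that at the transition state of the hydrogen member, 0.04 e.

Which charge goes along with the barrier in this pair? In this pair the lower barrier in electronic energy at B3LYP-D3/TZVP in the gas phase goes with the more negative charge on C3 at the transition state.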